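`CCC[C:9]([CH2:4][O:5][CH:1]=[CH2:8])=[CH2:2]`

One new bond has to be made, C8-C2, and one has to go, O5-C4. That is what turns the allyl vinyl ether `C=COCC(=C)CCC` into the unsaturated aldehyde `C=C(CCC)CCC=O`. With labels the whole change is written `CCC[C:9]([CH2:4][O:5][CH:1]=[CH2:8])=[CH2:2]>>CCC[C:9](=[CH2:4])[CH2:2][CH2:8][CH:1]=[O:5]`.

The rest of the bookkeeping can be read straight off the drawn structures. C1-O5 rises to a double bond and becomes the aldehyde carbonyl. C4-C9 rises to a double bond, so the methylene end C4 is the new alkene terminus. C8-C1 drops to a single bond, and C9-C2 drops to a single bond. The propyl chain stays on C9 throughout and takes no part in the change. C8 and C2 are the two alkene ends of one and the same molecule, so nothing has to come in from outside. At the saddle point the reacting atoms C1, O5, C4, C9, C2 and C8 form a ring of six atoms, and the calculation finds it as a chair.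

What I want to know as a user of such numbers is plain. How high is the barrier for this step? And what does the number become when the energies are taken again at other levels, with every structure left as it was found? A convention comes before any number: the level is B3LYP-D3(BJ)/def2-SVP in the gas phase and the energies are given in electronic energy, unless something else is named; a barrier is counted from the reactant at its lowest located minimum.

The climb to the chair saddle point comes out as a barrier of 29.3 kcal/mol in electronic energy above the reactant at its lowest located minimum at B3LYP-D3(BJ)/def2-SVP in the gas phase. Single points on the same set of optimised structures come next, one level at a time. The dispersion-free variant with the other basis set yields a barrier of 30.2 kcal/mol in electronic energy above the reactant at its lowest located minimum at B3LYP/6-31G(d)//B3LYP-D3(BJ)/def2-SVP in the gas phase. The next level in the series has a barrier of 32.0 kcal/mol in electronic energy above the reactant at its lowest located minimum at PBE0-D3(BJ)/def2-SVP//B3LYP-D3(BJ)/def2-SVP in the gas phase. The last of the four levels arrives at a barrier of 33.5 kcal/mol in electronic energy above the reactant at its lowest located minimum at ωB97X-D/6-311+G(d,p)//B3LYP-D3(BJ)/def2-SVP in the gas phase.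

What does the step give back once the aldehyde is made? At the level of the geometry the answer is a reaction energy in electronic energy between the separate, relaxed molecules of the two sides at B3LYP-D3(BJ)/def2-SVP in the gas phase that comes to -16.3 kcal/mol. The first single-point level has a reaction energy in electronic energy between the separate, relaxed molecules of the two sides at B3LYP/6-31G(d)//B3LYP-D3(BJ)/def2-SVP in the gas phase that comes to -15.3 kcal/mol. Then comes a reaction energy in electronic energy between the separate, relaxed molecules of the two sides at PBE0-D3(BJ)/def2-SVP//B3LYP-D3(BJ)/def2-SVP in the gas phase that comes to -17.3 kcal/mol. The fourth level closes the series with a reaction energy in electronic energy between the separate, relaxed molecules of the two sides at ωB97X-D/6-311+G(d,p)//B3LYP-D3(BJ)/def2-SVP in the gas phase that comes to -19.0 kcal/mol.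

How far does each barrier stand from the one at the geometry's own level? Set against B3LYP-D3(BJ)/def2-SVP, B3LYP/6-31G(d)//B3LYP-D3(BJ)/def2-SVP moves the barrier, counted from the reactant at its lowest located minimum, by 0.9 kcal/mol, which counts as about the same, both in electronic energy in the gas phase. Set against B3LYP-D3(BJ)/def2-SVP, PBE0-D3(BJ)/def2-SVP//B3LYP-D3(BJ)/def2-SVP raises the barrier, counted from the reactant at its lowest located minimum, by 2.7 kcal/mol, both in electronic energy in the gas phase. Set against B3LYP-D3(BJ)/def2-SVP, ωB97X-D/6-311+G(d,p)//B3LYP-D3(BJ)/def2-SVP raises the barrier, counted from the reactant at its lowest located minimum, by 4.2 kcal/mol, both in electronic energy in the gas phase.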